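`C1CCC(/[N:4]=[CH:3]/[CH:8]=[CH:1]\[CH3:6])C1`

Notes to self on this hydrogen move, structures before any numbers. Reading the reactant as drawn: N4 carries the cyclopentyl ring and is double-bonded to C3. C3 and C8 each carry one hydrogen and are joined by a single bond. C8 is double-bonded to C1, and C1 carries one hydrogen and the methyl carbon C6. The reaction as drawn is `C1CCC(/[N:4]=[CH:3]/[CH:8]=[CH:1]\[CH3:6])C1>>C1CCC([NH:4]/[CH:3]=[CH:8]\[CH:1]=[CH2:6])C1`.

The step drawn here, read from left to right, is a [1,5] sigmatropic shift of hydrogen from a methyl group, cis to the imine carbon and facing the lone pair of nitrogen, to the nitrogen of a 1-azadiene, giving a dienamine.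

Going through the bonds: H6-C6 breaks and H6-N4 forms, so one bond to hydrogen is lost and one is made. Along the chain, C3-N4 drops to a single bond, C8-C3 rises to a double bond, C1-C8 drops to a single bond, and C6-C1 rises to a double bond. The cyclopentyl ring stands on N4 on both sides.

The saddle point and the minima on both sides were optimised at B3LYP-D3(BJ)/def2-SVP. The other three levels are single points on those geometries. Open questions: how high is the barrier for carrying H6 from C6 to N4? How far does that number differ from level to level? And what energy lies between the two ends of the path at each level?

Convention for these notes: here the level is B3LYP-D3(BJ)/def2-SVP in the gas phase, energies are told in electronic energy and a barrier is measured from the minimum at the reactant end of the path, save where something else is named.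

Shifts come before barriers, taking the levels one functional after another. Starting with the first of the three, from B3LYP-D3(BJ)/def2-SVP to B3LYP/6-31G(d)//B3LYP-D3(BJ)/def2-SVP the barrier, counted from the minimum at the reactant end of the path, rises by 4.7 kcal/mol; both barriers are in electronic energy in the gas phase. For the second, from B3LYP-D3(BJ)/def2-SVP to M06-2X/6-311+G(d,p)//B3LYP-D3(BJ)/def2-SVP the barrier, counted from the minimum at the reactant end of the path, rises by 2.2 kcal/mol; both barriers are in electronic energy in the gas phase. And for the third, from B3LYP-D3(BJ)/def2-SVP to ωB97X-D/def2-TZVP//B3LYP-D3(BJ)/def2-SVP the barrier, counted from the minimum at the reactant end of the path, rises by 2.5 kcal/mol; both barriers are in electronic energy in the gas phase.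

Now the barriers themselves, in the same order of levels. For H6 to pass from C6 to N4, with the saddle point and the minima on both sides kept as optimised at B3LYP-D3(BJ)/def2-SVP, the barrier in electronic energy above the minimum at the reactant end of the path in the gas phase comes to 26.3 kcal/mol at B3LYP-D3(BJ)/def2-SVP, 31.0 kcal/mol at B3LYP/6-31G(d), 28.5 kcal/mol at M06-2X/6-311+G(d,p) and 28.8 kcal/mol at ωB97X-D/def2-TZVP.

On to the two ends of the path, `C/C=C\C=N\C1CCCC1` and `C=C/C=C\NC1CCCC1`. Between these two structures, the calculation finds a reaction energy of 2.5 kcal/mol at B3LYP-D3(BJ)/def2-SVP in the gas phase, in electronic energy, between the minima at the two ends of the path. Next in the same order comes a reaction energy of 7.5 kcal/mol at B3LYP/6-31G(d)//B3LYP-D3(BJ)/def2-SVP in the gas phase, in electronic energy, between the minima at the two ends of the path. The third entry in my notes is a reaction energy of 1.9 kcal/mol at M06-2X/6-311+G(d,p)//B3LYP-D3(BJ)/def2-SVP in the gas phase, in electronic energy, between the minima at the two ends of the path. The last entry is a reaction energy of 2.1 kcal/mol at ωB97X-D/def2-TZVP//B3LYP-D3(BJ)/def2-SVP in the gas phase, in electronic energy, between the minima at the two ends of the path.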